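Look at the reactant `CC(=O)NC(C)O` as it is drawn, and read the labels from `C[C:8](=O)[NH:3][CH:7](C)[OH:1]`. The nitrogen N3 carries one hydrogen and stands between two carbons. On one side is C8, the carbonyl carbon of an acetyl group, with its own methyl group. On the other side is C7, which bears a hydrogen, a methyl group and the hydroxyl oxygen O1. What has to happen to reach the imine `[H]/[N:3]=[CH:7]/C` and the acid `C[C:8](=O)[OH:1]`? C8-O1 forms, N3-C8 breaks, C7-O1 breaks, and C7-N3 rises to a double bond. Count the reacting atoms, O1, C7, N3 and C8: at the transition state they make a ring of four atoms.

What would you say with nothing but these structures? A forecaster tried it. The forecaster reasoned that O1 attacks the carbonyl carbon while the lone pair on the nitrogen pushes toward C7. It expected a costly climb, since four atoms would have to close a small ring and a strong amide bond would have to go. For the sequence, the forecaster pictured the new bond to C8 starting off and giving a tetrahedral-like carbon that should expel the nitrogen. It argued that N3-C8 would therefore loosen before C7-O1, which it thought could only leave once the nitrogen lone pair was free. The forecaster concluded that bond making ahead of bond breaking should give a path in two stages through one transition state. That transition state was expected near the middle of the path, with the oxygen between its two carbons.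

Now walk the path with me from the reactant end. Two conventions come up front. For every energy you will hear, energies are given in electronic energy at B3LYP-D3(BJ)/def2-SVP in the gas phase, unless something else is named, and a barrier is counted from the minimum at the reactant end of the path. For the bonds, bond orders are Wiberg bond orders in the IAO basis.

Stop on the way up and look at the oxygen and its two carbons, and at the amide bond beside them: at 26% of the stretch of the path in which the bonds change the electronic energy at B3LYP-D3(BJ)/def2-SVP in the gas phase is 34.1 kcal/mol above the minimum at the reactant end of the path, with C8-O1 at 1.99 Å (bond order 0.17), N3-C8 at 1.52 Å (0.90), C7-O1 at 1.59 Å (0.83).

Where is the top of the hill? In the calculation, the transition state comes at 56% of the stretch of the path in which the bonds change. On its position: the blind forecast that the transition state would be central holds: judged by how far the bond changes have come, the transition state is central.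

How high is it? The path itself has a barrier in electronic energy above the minimum at the reactant end of the path at B3LYP-D3(BJ)/def2-SVP in the gas phase that comes to 61.8 kcal/mol. A second level on the same geometries yields a barrier in electronic energy above the minimum at the reactant end of the path at ωB97M-V/def2-TZVP//B3LYP-D3(BJ)/def2-SVP in the gas phase that comes to 62.7 kcal/mol. Set against the number named in advance, the blind forecast of 45.0 kcal/mol for the barrier in electronic energy above the minimum at the reactant end of the path at B3LYP-D3(BJ)/def2-SVP in the gas phase came out 16.8 kcal/mol too low.

What do the two bonds at C8 look like at the top? There, N3-C8 and C8-O1 are about equally far along at the transition state.

Go on past the top and look at the same three bonds again, this time on the product side: at 75% of the stretch of the path in which the bonds change the electronic energy at B3LYP-D3(BJ)/def2-SVP in the gas phase is 51.1 kcal/mol above the minimum at the reactant end of the path, with C8-O1 at 1.53 Å (bond order 0.79), N3-C8 at 1.95 Å (0.29), C7-O1 at 2.16 Å (0.09).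

Do the bonds take turns or not? You can ask of each bond where it passes its midpoint. For the new bond, C8-O1 is half changed at 54% of the stretch of the path in which the bonds change. For the amide bond, N3-C8 is half changed at 54% of that stretch, and for the old bond to oxygen, C7-O1 is half changed at 49% of that stretch.

As to the shape of the path, the blind forecast that the path would run in two stages does not hold: along the path the bonds change in one stage. The forecast that N3-C8 would change before C7-O1 along the path stays open: the calculation does not settle it.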